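Take a look at the reaction as drawn: `CC[C:7]#[N+:4][N-:6]C.C/[CH:1]=[CH:9]\OC(F)(F)F>>CC[C:7]1=[N:4][N:6](C)[C@@H:9](OC(F)(F)F)[C@H:1]1C`. On the left, C7 carries an ethyl group and N6 a methyl group, with N4 standing between them. N4 has the formal plus charge, N6 the formal minus charge, and C7-N4 is drawn as a triple bond. What sits on the other partner? C1 carries a methyl group, C9 an oxygen with a trifluoromethyl group on it, and C1-C9 is the double bond. As drawn, from left to right, this step is a 1,3-dipolar cycloaddition of a nitrile imine to an alkene.

Which bonds change as drawn? C7-C1 forms and N6-C9 forms: two new bonds. C7-N4 drops to a double bond, and C1-C9 drops to a single bond. Read the right-hand side and you find a ring of five atoms: C7, N4, N6, C9 and C1. The ethyl group, the methyl groups and the oxygen all stay on their atoms.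

The saddle point of this step and the minima on both sides were optimised at B3LYP-D3(BJ)/def2-SVP, in the gas phase. Every other level you meet is a single point on those structures. Two things are open. How high is the barrier at each level? And how far apart are the numbers from level to level? Unless the sentence names something else, read every energy as electronic energy at B3LYP-D3(BJ)/def2-SVP in the gas phase and every barrier as measured from the separated molecules.

Begin with the geometry's own level, where the step has a barrier that comes to 3.3 kcal/mol in electronic energy above the separated molecules at B3LYP-D3(BJ)/def2-SVP in the gas phase. What do you get from the same level with the dispersion term taken out? That single point gives a barrier that comes to 11.3 kcal/mol in electronic energy above the separated molecules at B3LYP/def2-SVP//B3LYP-D3(BJ)/def2-SVP in the gas phase. Now keep the basis set and change to another functional. Here the step shows a barrier that comes to 6.0 kcal/mol in electronic energy above the separated molecules at ωB97X-D/def2-SVP//B3LYP-D3(BJ)/def2-SVP in the gas phase. Another functional and another basis set come next. There the calculation arrives at a barrier that comes to 6.2 kcal/mol in electronic energy above the separated molecules at M06-2X/6-311+G(d,p)//B3LYP-D3(BJ)/def2-SVP in the gas phase.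

Now the reaction energies, in the same order of levels. The geometry's own level assigns the step a -70.4 kcal/mol reaction energy in electronic energy between the separate, relaxed molecules of the two sides at B3LYP-D3(BJ)/def2-SVP in the gas phase. Next comes a -61.6 kcal/mol reaction energy in electronic energy between the separate, relaxed molecules of the two sides at B3LYP/def2-SVP//B3LYP-D3(BJ)/def2-SVP in the gas phase. After that stands a -79.7 kcal/mol reaction energy in electronic energy between the separate, relaxed molecules of the two sides at ωB97X-D/def2-SVP//B3LYP-D3(BJ)/def2-SVP in the gas phase. The fourth level gives a -75.2 kcal/mol reaction energy in electronic energy between the separate, relaxed molecules of the two sides at M06-2X/6-311+G(d,p)//B3LYP-D3(BJ)/def2-SVP in the gas phase.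

Now you can set the barriers against the geometry's own level, one at a time. What does the dispersion term do? At B3LYP-D3(BJ)/def2-SVP, in electronic energy, the D3(BJ) dispersion term lowers the barrier, counted from the separated molecules, by 8.0 kcal/mol. And the level that shares the basis set? With B3LYP-D3(BJ)/def2-SVP as the reference, ωB97X-D/def2-SVP//B3LYP-D3(BJ)/def2-SVP gives a barrier, counted from the separated molecules, that is 2.7 kcal/mol higher, in electronic energy in the gas phase. And the level with the other basis set? With B3LYP-D3(BJ)/def2-SVP as the reference, M06-2X/6-311+G(d,p)//B3LYP-D3(BJ)/def2-SVP gives a barrier, counted from the separated molecules, that is 2.9 kcal/mol higher, in electronic energy in the gas phase.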